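`N#C[C:9]#[N+:6][O-:5].COC(=O)[C:8]#[C:4]C(F)(F)F`

Look for the bonds C9-C8 and O5-C4 in this reaction: `N#C[C:9]#[N+:6][O-:5].COC(=O)[C:8]#[C:4]C(F)(F)F>>COC(=O)[c:8]1[c:9](C#N)[n:6][o:5][c:4]1C(F)(F)F`. As drawn, from left to right, this step is a 1,3-dipolar cycloaddition of a nitrile oxide to an alkyne.

What are the two molecules? On the left stands the nitrile oxide, and its reacting atoms are C9, N6 and O5. C9 is joined to N6 by a triple bond, N6 carries the formal positive charge, and O5, at the end of the chain, carries the formal negative charge. What sits on C9? A cyano group, and C9 has no other neighbour besides N6. The partner is an alkyne, with C8 and C4 joined by a triple bond. Which group stands where? C8 bears the methyl ester group, attached through its carbonyl carbon, and C4 bears the trifluoromethyl group. Neither alkyne carbon carries a hydrogen.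

Now pair the atoms. C9 forms a new bond to C8, the carbon with the ester group, and O5 forms a new bond to C4, the carbon with the trifluoromethyl group. Read the product's ring and you count five atoms: C8, C9, N6, O5 and C4. How do the groups stand on it? The ester group on C8 has the cyano group on C9 as its neighbour on one side and the trifluoromethyl group on C4 on the other. What of the two triple bonds? C9-N6 and C8-C4 are bonds of that ring, and neither is drawn triple in the product. The product holds every atom of both molecules, and no formal charge remains on N6 or O5.

Barriers are told in electronic energy, at B3LYP-D3(BJ)/def2-SVP; the geometries are those optimised in the gas phase, and a solvent model enters by single-point energies on them; each barrier stands above the separated molecules. For this step the calculation gives a barrier of 9.4 kcal/mol in the gas phase and of 10.3 kcal/mol in a conductor-like polarizable continuum model of toluene; that makes a shift of +0.9 kcal/mol. Looking at all 285 counted steps of this class, eight of ten shifts lie from +0.6 kcal/mol to +1.6 kcal/mol, around a median of +1.1 kcal/mol; this step belongs to those counted and lies within that span. As for a further step of this class, to get the barrier in the conductor-like model of toluene, add 1.1 kcal/mol to the one in the gas phase, plus or minus 0.5 kcal/mol, the farthest that the span runs from its median; no error of a continuum model is in that margin, only the spread of the shift. This step's barrier by the rule is 9.4 kcal/mol plus 1.1 kcal/mol, which is 10.5 kcal/mol, while the conductor-like model of toluene gives 10.3 kcal/mol; the two lie 0.2 kcal/mol apart, inside the margin; with nothing added the gap would be 0.9 kcal/mol.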